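Which bonds, named by their atom labels, have to be made and broken in `COC(=O)[c:10]1[n:6][n:7][cH:9][n:8][n:1]1.CS[C:2]#[C:3]C>>COC(=O)[C@@:10]12[N:6]=[N:7][C@@H:9]([N:8]=[N:1]1)[C:2](SC)=[C:3]2C`?

The step drawn here, read from left to right, is a Diels-Alder reaction of an azine with an alkyne.

The bonds to make are C10-C3 and C9-C2, and no pair of atoms bonded on the left comes apart on the right. One reactant, `COC(=O)[c:10]1[n:6][n:7][cH:9][n:8][n:1]1`, is a tetrazine: a six-membered ring of C10, N6, N7, C9, N8 and N1, in which two nitrogens stand between the two carbons on either side. C10 bears a methyl ester group and C9 bears a hydrogen. The other reactant, `C[C:3]#[C:2]SC`, is an alkyne with the triple bond C3-C2; C2 bears a methylthio group and C3 bears a methyl group. The product, `COC(=O)[C@:10]12[N:1]=[N:8][C@H:9]([N:7]=[N:6]1)[C:2](SC)=[C:3]2C`, is a single bicyclic molecule. Its bridgeheads are C10 and C9, linked by three bridges of two atoms each: N6-N7, N1-N8 and C3-C2. What is gone is bond order, in the ring and in the alkyne. C10-N1, C10-N6, N8-C9 and N7-C9 each drop to a single bond. N1-N8 and N6-N7 each rise to a double bond, and C3-C2 drops to a double bond. The new bond C10-C3 joins the carbon with the ester group to the carbon with the methyl group. The new bond C9-C2 joins the carbon with the hydrogen to the carbon with the methylthio group.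

The geometries come from B3LYP-D3(BJ)/def2-SVP and stay the same at both levels; a reaction energy is the difference between the separate, relaxed molecules of the two sides; the energies are electronic, in the gas phase.

The reaction energy of this step is -42.1 kcal/mol at B3LYP-D3(BJ)/def2-SVP, -36.4 kcal/mol at B3LYP-D3(BJ)/def2-TZVP: the reaction energy shifts by +5.7 kcal/mol.

In this class, with 182 steps counted, shifts run from +4.1 kcal/mol to +6.1 kcal/mol in eight cases of ten, with a median of +5.2 kcal/mol; this step, one of those counted, lies inside that span.

Given a further step of the class, add 5.2 kcal/mol to the value at B3LYP-D3(BJ)/def2-SVP, and the result estimates that step's reaction energy at B3LYP-D3(BJ)/def2-TZVP; 1.1 kcal/mol is the margin, as far as that span reaches from the median; what the margin covers is the shift's spread among the counted steps, not the error of either level.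

Worked on this step, -42.1 kcal/mol plus 5.2 kcal/mol makes -36.9 kcal/mol, against -36.4 kcal/mol at B3LYP-D3(BJ)/def2-TZVP, 0.5 kcal/mol away, inside the margin; taken over unchanged, the value at B3LYP-D3(BJ)/def2-SVP would lie 5.7 kcal/mol from the one at B3LYP-D3(BJ)/def2-TZVP.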